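`C/[CH:7]=[CH:6]/[CH2:9][CH2:3]/[CH:8]=[CH:4]/C1CC1`

A methyl group sits on C7 and a cyclopropyl group on C4, and these are the only substituents on the reacting atoms of `C/[CH:7]=[CH:6]/[CH2:9][CH2:3]/[CH:8]=[CH:4]/C1CC1`. This reactant is a hydrocarbon, an open chain apart from the cyclopropyl ring, with two carbon-carbon double bonds, each drawn trans. C7 and C4 are alkene carbons at the outer ends of the reacting stretch, and each carries one hydrogen beside its substituent. C6 and C8 are their alkene partners and carry one hydrogen each. C9 and C3 are the two methylene carbons at the centre of the chain, bonded to each other and free of substituents.

The new bond C7-C4 forms between the two substituted carbons, and C9-C3 breaks at the centre of the chain. C6-C9 rises to a double bond, and C3-C8 rises to a double bond. C7-C6 drops to a single bond, and C8-C4 drops to a single bond. At the transition state the atoms C7, C6, C9, C3, C8 and C4 form a ring of six atoms, in the chair shape.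

The product is `[CH2:9]=[CH:6][C@@H:7](C)[C@@H:4]([CH:8]=[CH2:3])C1CC1`, an isomer of the reactant. The methyl group stays on C7 and the cyclopropyl group stays on C4, and these two carbons are now neighbours in the middle of the chain. Each also bears one hydrogen and a vinyl group: C6 and C9 make up the vinyl group on C7, and C8 and C3 make up the one on C4. Neither substituent stands on a double bond in the product, and C9 and C3 are now terminal methylene ends. C7 and C4 are stereocentres, each drawn with a defined configuration.

This reaction's class has a card, which rests on 36 reactions of our own computing; each is, as drawn, a Cope rearrangement, and has a path that joins its two ends; all of them are computed here along the path that passes through a chair-shaped saddle point, and start from a 1,6-disubstituted 1,5-diene. The level is ωB97M-V/def2-TZVP//B3LYP-D3(BJ)/def2-SVP in the gas phase, the energies are electronic, and a barrier counts from the minimum at the reactant end of the path. On the card the middle eight tenths of the barriers run from 38.3 kcal/mol to 41.6 kcal/mol, around a median of 39.5 kcal/mol. With each member left out in turn, the median of the others misses its barrier by 1.0 kcal/mol on the mean and comes within two kcal/mol for 86% of them. Left out in its turn, this reaction is given 39.5 kcal/mol. The calculation gives a barrier of 41.3 kcal/mol. That lies inside the span of the card's middle eight tenths. At 1.8 kcal/mol too low, the estimate's miss is larger than the card's mean error of 1.0 kcal/mol. At the saddle point, C7-C4 measures 2.11 Å to 2.17 Å in eight of ten of the card's reactions, 2.15 Å by the card's estimate and 2.14 Å in the calculation; C9-C3 measures 2.16 Å to 2.28 Å in eight of ten of the card's reactions, 2.23 Å by the card's estimate and 2.17 Å in the calculation. Judged by how far the bond changes have come, the transition state is central.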